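`C[Se@:3](=[O:8])[CH2:5][CH2:7]c1c(F)c(F)c(F)c(F)c1F`

H7-O8 forms, while H7-C7 and C5-Se3 break, in the reaction as drawn: `C[Se@:3](=[O:8])[CH2:5][CH2:7]c1c(F)c(F)c(F)c(F)c1F>>C[Se:3][OH:8].Fc1c(F)c(F)c([CH:7]=[CH2:5])c(F)c1F`. The step drawn here, read from left to right, is a selenoxide syn elimination. The reactant, `C[Se@:3](=[O:8])[CH2:5][CH2:7]c1c(F)c(F)c(F)c(F)c1F`, has Se3 as its selenium centre, drawn as a stereocentre and carrying three groups: a methyl group, the oxygen O8 and the methylene carbon C5. C5 is joined to a second methylene carbon, C7, and C7 bears H7, one further hydrogen and a benzene ring whose five remaining positions all carry fluorine. The hydrogen H7 passes from C7 to O8. At the selenium end of the chain, the one molecule becomes two. C7-C5 rises to a double bond, and Se3-O8 drops to a single bond. At the saddle point the reacting atoms form a ring of five atoms: Se3, O8, H7, C7 and C5. One product, `C[Se:3][OH:8]`, is a selenenic acid, with the methyl group and the hydroxyl oxygen O8 on Se3. The other, `[CH2:5]=[CH:7]c1c(F)c(F)c(F)c(F)c1F`, is pentafluorostyrene, in which C5 is a methylene end and C7 bears the fluorinated ring and one hydrogen. A solvent model enters by single points alone, on the geometries optimised in the gas phase; the zero of every barrier is the reactant at its lowest located minimum; every barrier here is an electronic energy at B3LYP-D3(BJ)/def2-SVP. For this step a barrier of 14.6 kcal/mol in the gas phase stands beside one of 16.2 kcal/mol in a conductor-like polarizable continuum model of toluene: a change of +1.6 kcal/mol. With 134 steps of this class counted, eight of ten shifts lie from +0.4 kcal/mol to +1.5 kcal/mol, around a median of +1.1 kcal/mol; this step belongs to those counted and lies above that span. Turning to a further step of this class, its barrier in the gas phase plus 1.1 kcal/mol stands for the one in the conductor-like model of toluene, plus or minus 0.7 kcal/mol, the span's greatest distance from the median; the margin tells how well the one medium's barrier can stand in for the other's, nothing on the continuum model's accuracy; at 0.7 kcal/mol the margin is over half of the median's 1.1 kcal/mol: the rule says which way the barrier shifts rather than how far. Carried out on this step, the rule gives 14.6 kcal/mol plus 1.1 kcal/mol, that is 15.7 kcal/mol, beside 16.2 kcal/mol computed in the conductor-like model of toluene; the gap, 0.5 kcal/mol, lies inside the margin; with nothing added the gap would be 1.6 kcal/mol; a step past the span's end nearer the median may still be inside the margin, which goes by the longer side. B3LYP-D3(BJ)/def2-SVP puts this step's gas-phase barrier too low: on the same geometries ωB97M-V/def2-TZVP gives 21.9 kcal/mol.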